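A forecaster sitting down with this step could see the structures, the bonds that change, the level and the medium; it could see no number from the calculation. Drawn out, the step is `CC(C)[S@@:4]([CH2:9][CH:1]=[CH2:5])=[N:2]C(=O)CC#N>>CC(C)[S:4][N:2](C(=O)CC#N)[CH2:5][CH:1]=[CH2:9]`. The step drawn here, read from left to right, is a [2,3] rearrangement of an allyl sulfilimine to an N-allyl sulfenamide.

Start with the left side of the drawing. S4 carries an isopropyl group, the allyl chain through C9, and a double bond to N2. The chain runs C9, C1, C5, with its double bond between C1 and C5. N2 bears the cyanoacetyl group, with the carbonyl attached directly to nitrogen and a cyano group at the other end. On the right side, N2 carries three groups: the sulfur with its isopropyl group, the same acyl group, and the allyl chain, now attached through C5. So C5-N2 forms and C9-S4 breaks in the same step. C5-C1 drops to a single bond and C1-C9 rises to a double bond. The sulfur-nitrogen link stays, drawn double on the left and single on the right.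

The forecaster reasoned that the cyanoacetyl group would pull density away from N2 through the carbonyl, and that nitrogen would then be a weaker nucleophile. It expected this to raise the barrier. The forecaster argued that trading a weak sulfur-nitrogen double bond for a stable carbon-nitrogen bond at the amide-type nitrogen would give the step a strong driving force. The forecaster judged the barrier from these two effects and put a figure on it. It reasoned that the soft bond to sulfur would be stretched a long way at the transition state, and that the new bond to nitrogen would still be long. The forecaster concluded that the transition state would be central.

Begin the calculation with the bond that breaks, which starts from C9-S4 measuring 1.85 Å at the reactant end of the path. The saddle point then has C9-S4 measuring 2.42 Å at the transition state. The forecast of 2.45 Å for C9-S4 turned out 0.03 Å too long, which counts as a hit.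

Over at nitrogen, the product structure has C5-N2 measuring 1.47 Å at the product end of the path. The optimised saddle point shows C5-N2 measuring 2.30 Å at the transition state. The forecast of 2.15 Å for C5-N2 turned out 0.15 Å too short, which counts as a hit.

How high is the climb to that structure? Unless something else is named, an energy here is an electronic energy at M06-2X/def2-TZVP on geometries from B3LYP-D3(BJ)/def2-SVP in the gas phase and a barrier is counted from the minimum at the reactant end of the path. The calculation gives a barrier that comes to 22.0 kcal/mol above the minimum at the reactant end of the path, in electronic energy at M06-2X/def2-TZVP//B3LYP-D3(BJ)/def2-SVP in the gas phase. The blind forecast of 20.0 kcal/mol for the barrier in electronic energy above the minimum at the reactant end of the path at M06-2X/def2-TZVP//B3LYP-D3(BJ)/def2-SVP in the gas phase turned out 2.0 kcal/mol too low, which counts as a hit. The step as a whole comes to a reaction energy of -17.9 kcal/mol between the minima at the two ends of the path, in electronic energy at M06-2X/def2-TZVP//B3LYP-D3(BJ)/def2-SVP in the gas phase.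

Now to how far the bonds have come at the saddle point. By bond order is meant the Wiberg bond order in the IAO basis, by charge the IAO charge, at B3LYP-D3(BJ)/def2-SVP. The two bonds drawn as breaking and forming show a bond order of 0.42 for C9-S4 at the transition state and a bond order of 0.26 for C5-N2. Along the allyl chain there is a bond order of 1.41 for C1-C9 and a bond order of 1.54 for C5-C1. Sulfur starts with 0.82 e on S4 at the reactant end of the path, and the saddle point has 0.53 e on S4 at the transition state. Nitrogen starts with -0.67 e on N2 at the reactant end of the path, and the saddle point has -0.55 e on N2 at the transition state.

C9-S4 stands at 54% of its change in bond order, and C5-N2 stands at 26% of its change in bond order. Along the path C5-N2 lags behind C9-S4. On average the two forming and breaking bonds stand at 40% of their change in bond order at the transition state, with a synchronicity of 0.66 at the transition state. Along the path the bonds change in one stage. The blind forecast that the transition state would be central holds: the transition state is central.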